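`n1n(C)[cH:1][c:5]([NH:6][C:2](=[O:3])[c:4]2ccccc2)c1-c1ncccc1`

A: Beside the moving part sit two groups on each end. C2 carries O3 and, through C4, a phenyl ring, together a benzoyl group, while N6 carries H6 and C5 of a pyrazole ring.

B: That ring holds a pyridine ring on the carbon next to C5, C1 on the other side of C5, and a methyl group on the ring nitrogen bonded to C1. Here is the molecule: `n1n(C)[cH:1][c:5]([NH:6][C:2](=[O:3])[c:4]2ccccc2)c1-c1ncccc1`. The moving part is C2-N6.

A: No bond forms or breaks: this is a rotation around the carbon-nitrogen bond of an N-aryl amide.

B: One source stands behind all the values here. Behind the energies and structures stands a neural network potential named OrbMol v2.

A: Start with the forecast.

B: The forecaster saw the structures, the kind of step and a remark on the starting form, and no number. It read H6 beside O3 as the less favoured cis amide, with the pyrazole and the benzoyl phenyl ring on the same side of C2-N6, crowding each other and twisting out of the amide plane at a cost in conjugation. It took the end as the ordinary trans amide, with C5 beside O3, the phenyl ring clear of the pyrazole, the amide lying nearly flat against the ring and the hydrogen on C1 touching O3 in a weak attractive contact. The pyridine nitrogen could accept a hydrogen bond from H6 in both forms, but it judged that the flat end form held it better, and it therefore called the step downhill by more than a plain anilide would give. At the saddle it pictured the nitrogen lone pair leaving the carbonyl system and N6 pyramidalising a little while keeping that hydrogen bond. It reasoned that the aryl group already competed for the lone pair and that the benzoyl carbonyl was less demanding than a simple alkyl one, which put the barrier in the middle range, estimated first from the trans side and then carried over to the cis start. With resonance lost, it expected the axis to stretch at the saddle.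

A: What did the calculation give for the climb?

B: The zero is the starting minimum, in gas-phase electronic energy. The calculation finds an 11.8 kcal/mol barrier. The path was followed from a single starting conformer. The guess of 12.0 kcal/mol for the barrier was 0.2 kcal/mol too high.

A: And where does the step finish?

B: The end lies 7.2 kcal/mol below the start. The final form faces a return barrier of 19.0 kcal/mol. For the end minus the start the forecast stood at -6.0 kcal/mol, 1.2 kcal/mol too high.

A: How do the atoms travel around the axis?

B: The side of O3 is held by H6 in the starting form and by C5 in the final form. At the top of the barrier H6 and C5 straddle the carbonyl plane and lean toward O3. In the starting form the torsion O3-C2-N6-H6 is about 10°, at the top of the barrier 63°, in the final form about 175°. The dihedral angle O3-C2-N6-C5 passes from about -160° in the starting form to -62° at the top of the barrier and to about 0° in the final form.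

A: What happens along the axis itself?

B: C2-N6 moves from 1.37 Å through 1.44 Å at the top of the barrier to 1.36 Å. For the axis at the saddle point the guess, 1.44 Å, equals what was computed. C2-O3 comes to 1.20 Å at the top of the barrier, against 1.22 Å in the starting form and 1.22 Å in the final form. The angle sum at N6 goes from 360° in the starting form to about 335° at the top of the barrier and to 360° in the final form.

A: Does anything else turn?

B: The group joined through C5-N6 turns as well. The twist about C5-N6 (zero when flat) moves from about 15° through about 40° at the top of the barrier to about 0°. The group joined through C2-C4 turns as well.

A: What stands behind these energies?

B: OrbMol v2 mimics ωB97M-V with def2-TZVPD.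

A: What stayed open?

B: Just one of the two paths over the top was followed.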